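`C[N+:4](C)([O-:7])[CH2:1]/[CH:9]=[CH:6]/C1CC1>>C[N:4](C)[O:7][C@@H:6](C1CC1)[CH:9]=[CH2:1]`

`C[N+:4](C)([O-:7])[CH2:1]/[CH:9]=[CH:6]/c1ccoc1>>C[N:4](C)[O:7][C@H:6](c1ccoc1)[CH:9]=[CH2:1]`

Read from left to right, both reactions drawn here are of one class: each is a [2,3]-Meisenheimer rearrangement of an allylic amine oxide.

Same in both: an amine oxide whose N4 carries two methyl groups, O7 and the allylic methylene carbon C1, with a formal plus charge on N4 and a formal minus charge on O7. The chain runs from C1 through C9 to C6, and the double bond sits between C9 and C6. The bond changes are shared as well: C6-O7 forms and C1-N4 breaks, in the same step. C6-C9 drops to a single bond, and C9-C1 rises to a double bond.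

The one thing changed is the group on C6. In the cyclopropyl member, C6 holds a three-membered carbon ring. In the 3-furyl member, it holds a five-membered ring with one ring oxygen, joined through a ring carbon that has no bond to that oxygen. Either way the group sits directly on a reacting atom, the one that gains the bond to O7, and no bond inside the group forms or breaks.

Each product is neutral. N4 keeps its two methyl groups and its bond to O7, which now links on to C6. C6 is a stereocentre carrying hydrogen, the varied group and a vinyl group ending in the methylene C1.

Each structure is the one optimised at B3LYP-D3(BJ)/def2-SVP, whatever the level of its energy; either member's barrier starts from the reactant at its lowest located minimum; at 1.0 kcal/mol or less a gap counts as too close to call; the numbers compared are electronic energies in the gas phase.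

For the cyclopropyl member the barrier at B3LYP/def2-SVP is 10.7 kcal/mol, for the 3-furyl member it is 13.0 kcal/mol; the cyclopropyl member's is the lower by 2.3 kcal/mol.

The cyclopropyl member's barrier stands at 9.9 kcal/mol and the 3-furyl member's at 11.8 kcal/mol at B3LYP-D3(BJ)/def2-SVP; the gap is 1.9 kcal/mol, and the lower barrier is the cyclopropyl member's.

The cyclopropyl member's barrier moves by -0.8 kcal/mol from B3LYP/def2-SVP to B3LYP-D3(BJ)/def2-SVP, the 3-furyl member's by -1.2 kcal/mol; the gap between the two, counted as the 3-furyl member's barrier less the cyclopropyl member's, changes from +2.3 kcal/mol to +1.9 kcal/mol, by 0.4 kcal/mol.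

For the 128 pairs counted in this class, which 81 reactions make up, by size, the median move is 0.7 kcal/mol for a barrier and 0.4 kcal/mol for a gap, and eight gaps of ten move by 0.6 kcal/mol or less; of the 71 pairs with a called gap at B3LYP/def2-SVP the order is the same at B3LYP-D3(BJ)/def2-SVP for 57, the other way round for none and too close to call for 14; the class's count takes in this pair too.

Turning to a further pair of the class, carry the gap over from B3LYP/def2-SVP to B3LYP-D3(BJ)/def2-SVP unchanged and allow 0.6 kcal/mol, which covers eight cases of ten; a single barrier moves further, though by less than twice as much: 0.7 kcal/mol in the median against 0.4 kcal/mol; what is counted is what the change of level does to a pair's gap, not the error of either level.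

This pair's gap moves by 0.4 kcal/mol, within the allowance of 0.6 kcal/mol; and the order stands: the lower barrier is the cyclopropyl member's at B3LYP/def2-SVP and at B3LYP-D3(BJ)/def2-SVP.

How often such an estimate holds was counted on some computed cases of the class; for further cases it may hold less often.

With the geometries unchanged, a better level, ωB97M-V/def2-TZVP, gives barriers of 20.1 kcal/mol for the cyclopropyl member and 23.6 kcal/mol for the 3-furyl member.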